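On seeing `c1ccc([C:9]#[N+:5][S-:7])cc1.C/[CH:4]=[CH:1]\CC#N>>C[C@@H:4]1[S:7][N:5]=[C:9](c2ccccc2)[C@@H:1]1CC#N`, the forecaster thought the alkene unactivated. I will follow that thought, but I want the drawing clear in my head before I do. The step drawn here, read from left to right, is a 1,3-dipolar cycloaddition of a nitrile sulfide to an alkene. Partner A is `[S-:7][N+:5]#[C:9]c1ccccc1`, which bears N5, S7 and C9, and partner B is `C/[CH:4]=[CH:1]\CC#N`, which bears C1 and C4.

I read the atoms one by one. C9 carries the phenyl group. N5 is the middle atom of partner A, and S7 is its end atom. The double bond C1-C4 is drawn cis. C4 carries a methyl group. C1 carries a cyanomethyl group. Two bonds form: C9-C1 and S7-C4. C1-C4 drops to a single bond. C9-N5 is drawn triple on the left and double on the right. The product ring has five members, three atoms from partner A and two from partner B. I commit to that reading and go back to the forecaster.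

The forecaster reasoned that both alkene substituents act as ordinary alkyl groups. The forecaster reasoned that one methylene insulates the cyano group. It expected no strong polarization of the double bond. The forecaster judged C9 the more electrophilic end of partner A. The forecaster reasoned that carbon-carbon bonds form at shorter distances than carbon-sulfur bonds. So C9-C1 should be the shorter contact at the transition state, with the large sulfur atom still further out from C4.

Then the barrier. The forecaster reasoned that the phenyl group stabilizes partner A by conjugation. That should add to the climb. The cis alkene would pay a further cost as its carbons pyramidalize. The forecaster assumed that the free rotations are already frozen in the complex. The forecaster concluded with one firm value for the barrier.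

Then the position of the saddle point. The forecaster thought partner A reactive and the step exergonic. The unactivated alkene should still keep the saddle point away from the start. The forecaster concluded that the transition state would be central.

Now the calculation, one item at a time. I start with the height of the climb, and I fix the convention: unless something else is named, barriers are counted from the complex of the two partners and given in free energy (low modes after Grimme, 1 M), in the gas phase, at ωB97X-D/def2-TZVP//B3LYP-D3(BJ)/def2-SVP. The climb comes out as a barrier of 20.0 kcal/mol at ωB97X-D/def2-TZVP//B3LYP-D3(BJ)/def2-SVP in the gas phase, in free energy (low modes after Grimme, 1 M), above the complex of the two partners. The blind forecast of 21.0 kcal/mol for the barrier in free energy (low modes after Grimme, 1 M) above the complex of the two partners at ωB97X-D/def2-TZVP//B3LYP-D3(BJ)/def2-SVP in the gas phase lies 1.0 kcal/mol over the calculated value and counts as a hit. For the step as a whole I note a reaction energy of -33.4 kcal/mol at ωB97X-D/def2-TZVP//B3LYP-D3(BJ)/def2-SVP in the gas phase, in free energy (low modes after Grimme, 1 M), between the minima at the two ends of the path. On the course of the step, the path runs in one stage.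

Next, the geometry. I look at the carbon-carbon contact and find a C9-C1 distance of 2.24 Å at the transition state. The forecast of 2.22 Å for C9-C1 is 0.02 Å shorter than the calculated value and counts as a hit. For scale I set beside it a C9-C1 distance of 1.53 Å at the product end of the path. Now the sulfur contact, where I find an S7-C4 distance of 2.67 Å at the transition state. The forecast of 2.48 Å for S7-C4 is 0.19 Å shorter than the calculated value. The finished ring has an S7-C4 distance of 1.86 Å at the product end of the path.

Distances are one ruler, and I want a second. Charges are IAO charges and bond orders are Wiberg bond orders in the IAO basis, at B3LYP-D3(BJ)/def2-SVP. The new contacts stand at C9-C1 with a bond order of 0.30 at the transition state and S7-C4 with a bond order of 0.29. Inside the partners I find C9-N5 with a bond order of 2.13 and C1-C4 with a bond order of 1.58. I check the sulfur atom too, which carries -0.10 e on S7 at the reactant end of the path and then 0.04 e on S7 at the transition state.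

One question remains: where on the path does the saddle point stand? C9-C1 has covered 30% of the way to its product bond order. S7-C4 has covered 30% of the way to its product bond order. At the transition state, C9-C1 and S7-C4 are about equally far along. On average the two forming bonds stand at 30% of their change in bond order at the transition state. The blind forecast that the transition state would be central does not hold: the saddle point is early.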